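`FC(F)[C:5]([C:9]1=[C:7]([CH3:6])CCCC1)=[O:2]>>FC(F)/[C:5](=[C:9]1\CCCC[C:7]1=[CH2:6])[OH:2]`

`C1CC[C:9]([CH:5]=[O:2])=[C:7]([CH3:6])C1>>C1CC/[C:9](=[CH:5]/[OH:2])[C:7](=[CH2:6])C1`

Each of the two reactions drawn here, read from left to right, is a [1,5] sigmatropic shift of hydrogen from a methyl group, cis to the carbonyl group, to the oxygen of an enone or enal, giving a dienol.

The two structures differ at one position: the group on C5, which is a difluoromethyl group in the difluoromethyl member and a hydrogen atom in the hydrogen member. The rest of the drawing is common to both. Each reactant has a six-membered carbon ring holding one double bond. One alkene carbon of that ring, C9, carries the carbonyl carbon C5, which is double-bonded to O2. The other alkene carbon, C7, carries the methyl carbon C6, and H6 is one of the hydrogens on C6. In both reactions the H6-O2 bond forms and the H6-C6 bond breaks. The C6-C7 bond rises to a double bond, as does the C9-C5 bond, while the C7-C9 bond drops to a single bond, as does the C5-O2 bond. The varied group thus stands on C5, an atom that keeps its neighbours while two of its bonds change order, and next to O2, the atom that receives H6. Each product carries a methylene group on the ring at C7, with C6 as its end, and a double bond from C9 to C5, which bears the new hydroxyl group and the varied group.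

Every barrier below is an electronic energy at B3LYP-D3(BJ)/def2-SVP; two barriers that lie 1.0 kcal/mol or less apart count as too close to call; one set of geometries, from the gas phase, serves both media; a barrier means, for both members, the height above the reactant at its lowest located minimum.

In the gas phase, the difluoromethyl member has a barrier of 30.4 kcal/mol and the hydrogen member one of 30.2 kcal/mol: 0.2 kcal/mol apart, and so too close to call.

In a conductor-like polarizable continuum model of acetonitrile one finds a barrier of 30.7 kcal/mol for the difluoromethyl member and of 32.1 kcal/mol for the hydrogen member: the two lie 1.4 kcal/mol apart, and the difluoromethyl member has the lower barrier.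

Set against the gas phase, the conductor-like model of acetonitrile moves the difluoromethyl member's barrier by +0.3 kcal/mol and the hydrogen member's by +1.9 kcal/mol; the gap, the hydrogen member's barrier less the difluoromethyl member's, goes from -0.2 kcal/mol to +1.4 kcal/mol: a move of 1.6 kcal/mol.

Across 199 counted pairs of 138 reactions in this class, by size, the median move is 1.2 kcal/mol for a barrier and 0.2 kcal/mol for a gap, and eight gaps of ten move by 0.5 kcal/mol or less; of the 77 pairs whose gap is called in the gas phase, the order in the conductor-like model of acetonitrile is the same in 65, the reverse in none and too close to call in 12; the class's count takes in this pair too.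

Where a further pair of the class comes in, the gap in the conductor-like model of acetonitrile is usually found within 0.5 kcal/mol of the gap in the gas phase; a barrier by itself moves by 1.2 kcal/mol in the median, at least twice as far as a gap (0.2 kcal/mol); the 0.5 kcal/mol comes from the spread of the gaps' moves and says nothing of the error of the continuum model.

For this pair the gap's move is 1.6 kcal/mol: beyond the 0.5 kcal/mol that covers eight cases of ten; in the gas phase the two are too close to call; in the conductor-like model of acetonitrile the difluoromethyl member has the lower barrier.

How often such an estimate holds was counted on some computed cases of the class; for further cases it may hold less often.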